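Which bonds have to be made and which broken in `N#CC1(c2cc(NS(=O)(=O)c3cc(Br)ccc3O)[c:5](O)[cH:1][cH:7]2)CCC1.[CH3:2]>>N#CC1(C2=[CH:7][C@@H:1]([CH3:2])[C:5](O)C(NS(=O)(=O)c3cc(Br)ccc3O)=C2)CCC1`? As drawn, the step is an addition of a small carbon radical to a carbon of a six-membered aromatic ring. C1-C2 forms, between the ring carbon C1 and the methyl carbon C2, and no bond on the drawing breaks. C1-C5 drops to a single bond, and C7-C1 drops to a single bond. In the product, C1 carries its hydrogen and the new methyl group, and C5 is drawn with an open valence.

What sits beside the reacting atoms? C5 carries the hydroxyl group, and its other ring neighbour carries the sulfonamide nitrogen. C7 carries a hydrogen, and its other ring neighbour carries the cyano-substituted cyclobutane ring.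

How long are the two ring bonds on the reactant side? The optimised structure has a C1-C5 distance of 1.39 Å at the reactant end of the path and a C7-C1 distance of 1.39 Å at the reactant end of the path. At the saddle point, how close does C2 stand to C1? That structure shows a C1-C2 distance of 2.17 Å at the transition state. What do the two ring bonds measure in the same picture? They come out as a C1-C5 distance of 1.41 Å at the transition state and a C7-C1 distance of 1.41 Å at the transition state. And what do the same three bonds look like on the product side? The computed structure has a C1-C2 distance of 1.54 Å at the product end of the path, beside a C1-C5 distance of 1.49 Å at the product end of the path and a C7-C1 distance of 1.50 Å at the product end of the path.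

Lengths alone leave the cost open. How high is the barrier, and where do the two sides stand? In what comes now, the measure is electronic energy in the gas phase, the zero the separated molecules, where nothing else is named. A neural network potential, OrbMol v2, supplied both geometries and energies. The calculation gives the step a 6.8 kcal/mol barrier. For the two sides, it finds a -18.8 kcal/mol reaction energy, between the separate, relaxed molecules of the two sides. Only one starting conformer was followed. The potential was fitted to reproduce ωB97M-V/def2-TZVPD. A fit to DFT on like steps raised the energy of the separated reactants by four tenths of a kcal/mol.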